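What could the forecaster see? The structures, the bonds that change, the level and the medium. It saw no number of the calculation. I begin where it began, with the step as drawn: `C[C:6]1=[C:11](Oc2ccccc2)[CH2:1][CH:2]=[CH:5][CH2:8]1>>C[c:6]1[c:11](Oc2ccccc2)[cH:1][cH:2][cH:5][cH:8]1.[H][H]`. As drawn, from left to right, this step is a loss of dihydrogen from a cyclohexa-1,4-diene to an arene.

I read the ring. It has six atoms. C1 carries H1 and C8 carries H8. C1 is bonded to C11 and C2. C8 is bonded to C6 and C5. C11 bears the phenoxy group and C6 bears the methyl group. C11-C6 and C5-C2 are drawn as double bonds. H1-C1 breaks, C8-H8 breaks and H1-H8 forms. The ring ends as an arene with the same two groups, and dihydrogen leaves.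

Now the forecaster's reasoning. The forecaster pictured the two hydrogens leaving in one cyclic move of six electrons. It thought the new arene ring would give a large driving force, but it expected the stretching of two carbon-hydrogen bonds to keep the barrier up, mistaking them for strong ones when they are doubly allylic and weak for their kind. The forecaster reasoned that the new bond would form substantially only once that stretching was under way. It judged that the methyl and phenoxy groups would lower the barrier only slightly. The forecaster pictured a symmetric, synchronous transfer. It expected H1-C1 to be clearly stretched and H1-H8 to be somewhat longer than in the free molecule. The forecaster concluded that the transition state would be central.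

I hold those expectations in mind and turn to the calculation.

Now the climb. Unless something else is named, an energy here is a free energy (harmonic, 1 atm) at ωB97M-V/def2-TZVP on geometries from B3LYP-D3(BJ)/def2-SVP in the gas phase, and a barrier is counted from the reactant at its lowest located minimum. For this step the calculation gives a barrier in free energy (harmonic, 1 atm) above the reactant at its lowest located minimum at ωB97M-V/def2-TZVP//B3LYP-D3(BJ)/def2-SVP in the gas phase that comes to 48.0 kcal/mol. The blind forecast of 44.0 kcal/mol for the barrier in free energy (harmonic, 1 atm) above the reactant at its lowest located minimum at ωB97M-V/def2-TZVP//B3LYP-D3(BJ)/def2-SVP in the gas phase was 4.0 kcal/mol too low. The overall balance of the step is a reaction energy of -11.6 kcal/mol in free energy (harmonic, 1 atm) between the separate, relaxed molecules of the two sides at ωB97M-V/def2-TZVP//B3LYP-D3(BJ)/def2-SVP in the gas phase.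

Next I look at the geometry. The transition state carries a single imaginary frequency of 1466i cm-1. I ask which bonds move in that mode. Of the stretching of the three forming and breaking bonds in the imaginary mode, H1-H8 makes up 49%. Of the stretching of the three forming and breaking bonds in the imaginary mode, H1-C1 makes up 25%; of the stretching of the three forming and breaking bonds in the imaginary mode, C8-H8 makes up 26%.

I start the lengths from the reactant, which has H1-C1 measuring 1.11 Å at the reactant end of the path and C8-H8 measuring 1.11 Å. The optimised saddle point has H1-C1 measuring 1.51 Å at the transition state. The forecast of 1.45 Å for H1-C1 was 0.06 Å too short, which counts as a hit. The partner on the other carbon shows C8-H8 measuring 1.50 Å. The new bond shows H1-H8 measuring 1.04 Å. The forecast of 1.03 Å for H1-H8 was 0.01 Å too short, which counts as a hit. At the other end of the path I find H1-H8 measuring 0.76 Å at the product end of the path.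

I want a second measure beside the lengths. The charges are IAO charges and the bond orders are of Wiberg's kind, in the IAO basis, at B3LYP-D3(BJ)/def2-SVP. The three reacting bonds stand at a bond order of 0.46 for H1-C1 at the transition state, a bond order of 0.46 for C8-H8 and a bond order of 0.43 for H1-H8. Around C1 I read a bond order of 1.15 for C1-C11 and a bond order of 1.20 for C1-C2. Around C8 I read a bond order of 1.16 for C6-C8 and a bond order of 1.20 for C8-C5. The remaining pair of ring bonds stands at a bond order of 1.60 for C11-C6 and a bond order of 1.70 for C5-C2.

The charges come next. I set 0.14 e on H1 at the reactant end of the path beside 0.03 e on H1 at the transition state. The partner hydrogen shows 0.13 e on H8 at the reactant end of the path beside 0.03 e on H8 at the transition state. The carbon that gives up the first hydrogen shows -0.26 e on C1 at the reactant end of the path beside -0.18 e on C1 at the transition state. Across the ring I set -0.24 e on C8 at the reactant end of the path beside -0.15 e on C8 at the transition state.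

How far has each bond come? H1-H8 has covered 42% of the way to its product bond order. H1-C1 has covered 50% of the way to its product bond order. C8-H8 has covered 50% of the way to its product bond order. I commit to reading the breaking pair as a pair: at the transition state, H1-C1 and C8-H8 are about equally far along. Then the path as a whole. Along the path the bonds change in one stage, and along the path H1-C1 and C8-H8 change together. For the whole set, the three forming and breaking bonds have made 48% of their change in bond order on average at the transition state. I also note a synchronicity of 0.95 at the transition state. Now its place on the path: the blind forecast that the transition state would be central holds: the saddle point is central.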